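In `C[Si:1](C)(C)[C@@H:7]1[CH:2]=[CH:4][CH:5]=[C:6]1OC(F)(F)F>>C[Si:1](C)(C)[C@:6]1(OC(F)(F)F)[CH:7]=[CH:2][CH:4]=[CH:5]1` the bond Si1-C6 has to form and the bond Si1-C7 has to break. The step drawn here, read from left to right, is a [1,5]-sigmatropic shift of a silyl group around a cyclopentadiene ring. The reactant is a substituted cyclopentadiene, a ring of five carbon atoms with two carbon-carbon double bonds. Nothing is added or lost in the step: reactant and product are isomers. Going round the ring from the carbon that bears silicon, the atoms run C7, C2, C4, C5, C6 and back to C7. C7 is the one saturated ring carbon. It holds one hydrogen and Si1, and Si1 carries three methyl groups. C7 has four different groups on it and is drawn with a defined configuration. C2 and C4 share one double bond, C5 and C6 the other. C2, C4 and C5 each hold one hydrogen. C6 holds none; it bears the trifluoromethoxy group through its oxygen. C6 and C7 are direct neighbours, joined by a bond that is drawn single on both sides of the arrow. The silyl group therefore passes from C7 to the adjacent ring carbon, the one that bears the trifluoromethoxy group. Four ring bonds change their order as well. C7-C2 rises to a double bond, and C5-C4 rises to a double bond. C6-C5 drops to a single bond, and C4-C2 drops to a single bond. In the product, C6 is the saturated ring carbon, with Si1 and the oxygen of the trifluoromethoxy group on the same atom, and C7 keeps its hydrogen as a doubly bonded ring carbon. The geometries come from B3LYP-D3(BJ)/def2-SVP; the barriers, electronic energies in the gas phase, count from the reactant at its lowest located minimum. This step's barrier reads 20.1 kcal/mol at B3LYP-D3(BJ)/def2-SVP and 19.5 kcal/mol at B3LYP-D3(BJ)/def2-TZVP, a move by -0.6 kcal/mol. Over 212 steps of the class, computed alike, that change has a median of -0.1 kcal/mol; its middle eight tenths run from -0.5 kcal/mol to +0.3 kcal/mol: this step lies under the lower end of that span. Between B3LYP-D3(BJ)/def2-SVP and B3LYP-D3(BJ)/def2-TZVP the class's median move is small, -0.1 kcal/mol: on a next step of this class computed alike it is the allowance that counts: 0.4 kcal/mol around the barrier at B3LYP-D3(BJ)/def2-SVP with the median added, as in eight of ten or more of these steps. On this step itself 20.1 kcal/mol with the median added gives 20.0 kcal/mol, 0.5 kcal/mol from the 19.5 kcal/mol at B3LYP-D3(BJ)/def2-TZVP: outside that allowance.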